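`c1ccc(C[N:8]=[N+:4]=[N-:1])cc1.C[C:3]#[C:2]Br>>C[c:3]1[n:1][n:4][n:8](Cc2ccccc2)[c:2]1Br`

`CC(C)(C)[N:8]=[N+:4]=[N-:1].C[C:3]#[C:2]Br>>CC(C)(C)[n:8]1[n:4][n:1][c:3](C)[c:2]1Br`

Each of the two reactions drawn here, read from left to right, is a 1,3-dipolar cycloaddition of an azide to an alkyne.

The benzyl member and the tert-butyl member share one alkyne: its triple bond runs between C2 and C3, with bromine on C2 and a methyl group on C3. They also share the azide unit, a chain of three nitrogens, N8, N4 and N1, drawn with a positive charge on N4 and a negative charge on N1. The bond changes are the same in both. Two new bonds form, N8-C2 and N1-C3. No bond breaks: N8-N4, N4-N1 and C2-C3 all stay as links in the new ring.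

The one group that changes is the one on N8. In the benzyl member it is a methylene carbon carrying a phenyl ring; in the tert-butyl member it is a carbon carrying three methyl groups. Either way, the group sits directly on an atom that takes on a new bond.

Each product is a triazole, a ring of five atoms running N8, N4, N1, C3, C2. Bromine stands on C2, next to N8, and the methyl group on C3, next to N1. N8 keeps its benzyl or tert-butyl group.

At 1.0 kcal/mol or less a gap counts as too close to call; every barrier below is an electronic energy at B3LYP-D3(BJ)/def2-SVP; for either member a barrier is the height above the separated molecules; the energies in both media rest on the geometries optimised in the gas phase.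

In the gas phase, the benzyl member has a barrier of 13.8 kcal/mol and the tert-butyl member one of 16.3 kcal/mol, a gap of 2.5 kcal/mol with the benzyl member as the lower.

In a conductor-like polarizable continuum model of acetonitrile the calculation gives 16.0 kcal/mol for the benzyl member and 18.4 kcal/mol for the tert-butyl member: the two lie 2.4 kcal/mol apart, and the benzyl member has the lower barrier.

With the change of medium the benzyl member's barrier moves by +2.2 kcal/mol and the tert-butyl member's by +2.1 kcal/mol: the gap (the tert-butyl member's barrier less the benzyl member's) goes from +2.5 kcal/mol to +2.4 kcal/mol and so moves by 0.1 kcal/mol.

With 420 pairs of 327 reactions of this class counted, a single barrier moves by a median of 2.0 kcal/mol, the gap of a pair by a median of 0.3 kcal/mol, signs left aside; eight of ten gaps stay within 0.8 kcal/mol; the order that is called in the gas phase, in 226 pairs, stands in the conductor-like model of acetonitrile in 185, is turned round in none and is too close to call in 41; this pair is one of those counted.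

For a further pair of this class, what the gap is in the gas phase serves as the estimate in the conductor-like model of acetonitrile, and eight of ten stay within 0.8 kcal/mol of that; a barrier by itself moves by 2.0 kcal/mol in the median, at least twice as far as a gap (0.3 kcal/mol); these numbers are on the change of medium alone, not on how true the continuum model is.

The gap of this pair moves by 0.1 kcal/mol, which lies within the 0.8 kcal/mol that covers eight cases of ten; the order of the two holds, with the benzyl member the lower in the gas phase as in the conductor-like model of acetonitrile.

How often such an estimate holds was counted on some computed cases of the class; for further cases it may hold less often.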